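`CC(C)(C)[C:1]1=[C:2](C)[CH2:5][C:9](=[O:3])[CH2:7]1`

Let me read the ring as drawn. C9 is the carbonyl carbon, and O3 is its oxygen. O3 has no other neighbour. C9 sits between two methylene carbons, C5 and C7. Each of those carries two hydrogens. C5 is joined to C2, and C2 bears a methyl group. C7 is joined to C1, and C1 bears a tert-butyl group. C1 and C2 share the ring's double bond, and neither carries a hydrogen. The drawn ring has five members. The two sides of the ring differ in one thing: a methyl group on the C5 side, a tert-butyl group on the C7 side.

I write the step out: `CC(C)(C)[C:1]1=[C:2](C)[CH2:5][C:9](=[O:3])[CH2:7]1>>CC(C)(C)[C:1]([C:2](C)=[CH2:5])=[CH2:7].[C-:9]#[O+:3]`.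

As drawn, from left to right, this step is a cheletropic loss of carbon monoxide from a cyclic ketone to a diene.

Now I compare left and right. On the right the ring is gone. C7-C9 breaks. C5-C9 breaks. C9 leaves with O3 as carbon monoxide, `[C-:9]#[O+:3]`. C9-O3 is drawn there as a triple bond. The carbons C7, C1, C2 and C5 stay linked in one open chain, `[CH2:5]=[C:2](C)[C:1](=[CH2:7])C(C)(C)C`. C7-C1 rises to a double bond. C2-C5 rises to a double bond. C1-C2 drops to a single bond. The methyl group stays on C2. The tert-butyl group stays on C1. C5 and C7 are now methylene ends. So two bonds break, no new bond forms as drawn, and the other four bonds on my list change order.

That leaves me with questions. Where on the path does the transition state lie? How high is the barrier? Do C7-C9 and C5-C9 change together, or does one of them go first? What is the energy of the step from end to end?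

I need my terms fixed now. What follows is electronic energy at B3LYP-D3(BJ)/def2-SVP in the gas phase wherever nothing else is named, with each barrier counted from the minimum at the reactant end of the path. Bond orders are Wiberg bond orders in the IAO basis.

I go to C9 and its two ring bonds, the ones that must break: at 51% of the stretch of the path in which the bonds change the electronic energy at B3LYP-D3(BJ)/def2-SVP in the gas phase is 58.2 kcal/mol above the minimum at the reactant end of the path, with C7-C9 at 2.09 Å (bond order 0.43), C5-C9 at 2.11 Å (0.42).

Where is the saddle point itself? The transition state lies at 52% of the stretch of the path in which the bonds change. Judged by how far the bond changes have come, the transition state is central.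

I take the barrier now. The step has a barrier in electronic energy above the minimum at the reactant end of the path at B3LYP-D3(BJ)/def2-SVP in the gas phase that comes to 58.2 kcal/mol. Beside it stands a barrier in electronic energy above the minimum at the reactant end of the path at ωB97M-V/def2-TZVP//B3LYP-D3(BJ)/def2-SVP in the gas phase that comes to 60.3 kcal/mol.

Now the two ring bonds again. Does one of them go first? Along the path C5-C9 and C7-C9 change together. I want each bond on its own. C7-C9 reaches half of its change at 47% of the stretch of the path in which the bonds change, and C5-C9 reaches half of its change at 46% of that stretch.

What of the path as a whole? Along the path the bonds change in one stage.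

Then I go back to the same two bonds on C9: at 99% of the stretch of the path in which the bonds change the electronic energy at B3LYP-D3(BJ)/def2-SVP in the gas phase is 42.2 kcal/mol above the minimum at the reactant end of the path, with C7-C9 at 2.67 Å (bond order 0.06), C5-C9 at 2.68 Å (0.05). At 99% of that stretch the path is not yet at its end: the energy there lies 11.9 kcal/mol above the minimum at the product end of the path. The step carries a reaction energy of 30.3 kcal/mol in electronic energy between the minima at the two ends of the path at B3LYP-D3(BJ)/def2-SVP in the gas phase. This step's reaction energy is better taken from ωB97M-V/def2-TZVP, which on the same geometries gives +25.4 kcal/mol.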